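The forecaster's first thought came from this drawing: `CCOc1cc(-c2ccccc2)nc2c(F)c(-c3nc([C@@H]4C[C@:2](C)([O:1][C:8](C)=[O:9])[CH2:6]4)n4ccnc(N)c34)ccc12>>CCOc1cc(-c2ccccc2)nc2c(F)c(-c3nc([C@@H]4C[C:2](C)=[CH:6]4)n4ccnc(N)c34)ccc12.C[C:8](=[O:1])[OH:9]`. The reaction is a loss of acetic acid from an acetate. The reactant holds a four-membered carbon ring. In that ring C2 bears a methyl group and the acetate oxygen O1, and its neighbour C6 bears H6.

The forecaster thought of one concerted step through a cyclic arrangement, with the carbonyl oxygen O9 reaching over for H6. It reasoned that C2-O1 would run well ahead of the proton transfer. The forecaster pictured a transition state like an ion pair of acetate and a carbocation at C2. It argued that the tertiary centre with its methyl group should stabilise that charge and favour a lower barrier.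

The four-membered ring was expected to push the other way. Flattening C2 inside so small a ring should cost energy. The forecaster reasoned that the cyclobutene product would carry a penalty of its own, and that part of it should be felt at the transition state. It also thought the ring would limit how well C6-H6 could align with the departing group. The forecaster assumed that charge separation would get no help in the gas phase. It judged that the distant substituent should matter little. The forecaster concluded that the ring would put the barrier above that of an open-chain tertiary acetate.

For the proton, the forecaster expected an asymmetric position between C6 and O9. It reasoned that the acetate oxygen should turn strongly basic once the carbon-oxygen bond had largely broken, so the transfer should be well advanced. The forecaster thought C6 would be less able to release the proton, since the ring alkene should form late. It concluded that H6 would sit slightly nearer C6 than O9.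

Now the calculation. Energies and coordinates were computed with a neural network potential named OrbMol v2. The potential mimics ωB97M-V in def2-TZVPD. Every electronic energy carries a correction from a small network taught on related steps at the potential's target DFT level. Counting starts at the path's first minimum, with gas-phase electronic energy.

Height of the step: the calculation arrives at a 44.6 kcal/mol barrier. The blind forecast of 46.0 kcal/mol for the barrier lies 1.4 kcal/mol over the calculated value. For the two products on the right of the drawing, next comes a reaction energy of 10.5 kcal/mol, between the minima at either end, where the products remain together as one complex. The barrier belongs to a single starting conformer.

On to the geometry, and to how far each bond has changed. GFN2-xTB gave the bond orders, of Wiberg's kind. Start with the ring carbon and its acetate oxygen: the reactant has a C2-O1 length of 1.45 Å at the path's start, and the saddle point has C2-O1 measuring 2.10 Å at the saddle. The bond orders of that picture give C2-O1 with a bond order of 0.25. Around C8 the same picture has O1-C8 with a bond order of 1.51 and C8-O9 with a bond order of 1.38. Inside the ring it has C6-C2 with a bond order of 1.34.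

That leaves H6. At the transition state its two contacts show C6-H6 with a bond order of 0.48 and O9-H6 with a bond order of 0.36. In the reactant the computation yields C6-H6 at 1.08 Å at the start of the path, and the saddle point has C6-H6 at 1.31 Å at the saddle. The forecast of 1.27 Å for C6-H6 is 0.04 Å shorter than the calculated value. Acetic acid, on the product side, has O9-H6 measuring 0.97 Å at the end of the path, and the saddle point has O9-H6 measuring 1.31 Å at the saddle. The forecast of 1.36 Å for O9-H6 is 0.05 Å longer than the calculated value. Zero-point energy is not part of the electronic energies, while a hydrogen moves in this step.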